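`C[C:4](C)(CN=O)[CH:3]=[O:2]`

Give me a drawing and I read the neighbours of the reacting atoms before anything else. C3 is an aldehyde carbon: it carries O2 through a double bond, H3 as its one hydrogen, and C4 as its only carbon neighbour. C4 holds no hydrogen at all. It is a quaternary carbon with four carbon neighbours: two methyl groups, C3, and a methylene group that leads on to a nitroso group. The nitroso group, the methylene group and the two methyl groups are drawn the same on both sides of the reaction.

The reaction as drawn is `C[C:4](C)(CN=O)[CH:3]=[O:2]>>[O+:2]#[C-:3].C[CH:4](C)CN=O`. It is one molecule in and two out, with no other reagent on the drawing. Reading from left to right, the aldehyde loses C3 and O2 as carbon monoxide, and C4 ends up holding the former H3 in place of C3. So C4-H3 forms, C3-H3 breaks and C4-C3 breaks, all in the same step. C3-O2 is drawn double on the left and triple on the right, where C3 carries a formal negative charge and O2 a formal positive one.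

Now for the numbers: barriers are counted from the minimum at the reactant end of the path; unless something else is named they are given in electronic energy, in the gas phase, at B3LYP-D3(BJ)/def2-SVP. By bond order is meant the Wiberg bond order in the IAO basis, by charge the IAO charge. In the calculation, the path runs in one stage. The atoms to watch are H3 and the two carbons it links up with, so the bonds to read are C4-H3, C3-H3 and C4-C3. At 3% of the stretch of the path in which the bonds change the electronic energy at B3LYP-D3(BJ)/def2-SVP in the gas phase is 20.0 kcal/mol above the minimum at the reactant end of the path, with C4-H3 at 2.51 Å (bond order 0.02), C3-H3 at 1.12 Å (0.90), C4-C3 at 1.87 Å (0.80).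

At the transition state, three of the four named atoms form a ring, and a bond that changes lies outside it. Where on the path does that transition state lie? The transition state lies at 29% of the stretch of the path in which the bonds change. How high is that point? The climb to it is a barrier in electronic energy above the minimum at the reactant end of the path at B3LYP-D3(BJ)/def2-SVP in the gas phase that comes to 79.8 kcal/mol. Next to it stands a barrier in electronic energy above the minimum at the reactant end of the path at ωB97M-V/def2-TZVP//B3LYP-D3(BJ)/def2-SVP in the gas phase that comes to 85.3 kcal/mol. How far have the bond changes come at that point? Judged by how far the bond changes have come at the transition state, 17% on average (under 40% early, over 60% late), the transition state is early; the per cent of the stretch says where it lies on the way, which is another measure.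

How do C4-H3, C3-H3 and C4-C3 stand further along the path? At 98% of the stretch of the path in which the bonds change the electronic energy at B3LYP-D3(BJ)/def2-SVP in the gas phase is 11.1 kcal/mol above the minimum at the reactant end of the path, with C4-H3 at 1.10 Å (bond order 0.87), C3-H3 at 1.94 Å (0.06), C4-C3 at 2.93 Å (0.04). At 98% of that stretch the path is not yet at its end: the energy there lies 5.5 kcal/mol above the minimum at the product end of the path. The step as a whole comes to a reaction energy of 5.6 kcal/mol in electronic energy between the minima at the two ends of the path at B3LYP-D3(BJ)/def2-SVP in the gas phase.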